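`FC(F)(F)[C:4]#[N+:9][O-:7].COc1ccc(S(=O)(=O)[C:6]#[N:1])cc1`

What changes along with the barrier when the group on C4 is swapped in this ring closure?

Let us begin with the ring of atoms in which the bonds change. It holds five atoms: C4, N9 and O7 from one partner, C6 and N1 from the other. Here is the reaction as drawn for the trifluoromethyl member: `FC(F)(F)[C:4]#[N+:9][O-:7].COc1ccc(S(=O)(=O)[C:6]#[N:1])cc1>>COc1ccc(S(=O)(=O)[c:6]2[o:7][n:9][c:4](C(F)(F)F)[n:1]2)cc1`. Follow the labels through it. Two bonds form, C4-N1 and O7-C6, and those two close the ring. C4-N9 and N1-C6 are triple bonds in the partners as drawn, and in the product both are bonds of the new ring. All four members share these atoms and these changes. All four also share the second partner, `COc1ccc(S(=O)(=O)[C:6]#[N:1])cc1`, whose sulfonyl group stays on C6.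

What differs is one group, and it sits directly on C4, an atom of the reacting ring. The first partner is `[O-:7][N+:9]#[C:4]C(F)(F)F` in the trifluoromethyl member, `C=C[C:4]#[N+:9][O-:7]` in the vinyl member, `C[C:4]#[N+:9][O-:7]` in the methyl member and `N#C[C:4]#[N+:9][O-:7]` in the cyano member. In each of them a carbon atom of the group is bonded to C4. You can sort them as drawn. In the vinyl and cyano groups that carbon carries a multiple bond; in the methyl and trifluoromethyl groups it carries three single bonds, to hydrogen in one and to fluorine in the other. The ring has five atoms in every member, and the new bond at C4 goes to N1 in every member.

Two questions are open. How high is each barrier, and which other quantity moves from member to member along with it?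

A word on the energies comes first: unless something else is named, an energy here is an electronic energy at ωB97M-V/def2-TZVP on geometries from B3LYP-D3(BJ)/def2-SVP in the gas phase and a barrier is counted from the complex of the two partners. Set side by side in the calculation, the barrier in electronic energy above the complex of the two partners at ωB97M-V/def2-TZVP//B3LYP-D3(BJ)/def2-SVP in the gas phase for the vinyl member, 16.0 kcal/mol, is lower than that for the trifluoromethyl member, 17.8 kcal/mol. Beside these stands the other pair: the barrier in electronic energy above the complex of the two partners at ωB97M-V/def2-TZVP//B3LYP-D3(BJ)/def2-SVP in the gas phase for the cyano member, 18.4 kcal/mol, is higher than that for the methyl member, 17.0 kcal/mol. Over all four members the calculation finds a range of 2.4 kcal/mol between the lowest and the highest value of the barrier in electronic energy above the complex of the two partners at ωB97M-V/def2-TZVP//B3LYP-D3(BJ)/def2-SVP in the gas phase in the series.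

Before we look inside the transition states, a word on terms: by bond order is meant the Wiberg bond order in the IAO basis, by charge the IAO charge, at B3LYP-D3(BJ)/def2-SVP. How far have the new bonds come? The transition state is early in all four members. Take two members' pairs of bonds in turn. C4-N1 has covered 26% of the way to its product bond order at the transition state of the trifluoromethyl member, and O7-C6 has covered 17% of the way to its product bond order. C4-N1 has covered 26% of the way to its product bond order at the transition state of the cyano member, and O7-C6 has covered 18% of the way to its product bond order. Turning to the other two, C4-N1 and O7-C6 are about equally far along at the transition state of the vinyl member, and C4-N1 and O7-C6 are about equally far along at the transition state of the methyl member.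

A distance is the next thing to look at, the one between C4 and N1. In rising order of the length of C4-N1 at the transition state: the cyano member, 2.02 Å, and the trifluoromethyl member, 2.02 Å, about the same; the vinyl member, 2.08 Å, and the methyl member, 2.09 Å, about the same.

Now the charge on C4. In rising order of the charge on C4 at the transition state: the trifluoromethyl member, 0.04 e; the cyano member, 0.08 e; the vinyl member, 0.13 e, and the methyl member, 0.14 e, about the same. Does this charge go along with the barrier?

Among the four members, in every pair that differs in both, except the trifluoromethyl and cyano pair, the lower barrier in electronic energy above the complex of the two partners at ωB97M-V/def2-TZVP//B3LYP-D3(BJ)/def2-SVP in the gas phase goes with the more positive charge on C4 at the transition state.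

Next comes the charge on N1. In rising order of the charge on N1 at the transition state: the methyl member, -0.24 e, and the vinyl member, -0.23 e, about the same; the cyano member, -0.19 e, and the trifluoromethyl member, -0.19 e, about the same. And does the charge on N1 go along with the barrier?

Among the four members, in every pair that differs in both, the lower barrier in electronic energy above the complex of the two partners at ωB97M-V/def2-TZVP//B3LYP-D3(BJ)/def2-SVP in the gas phase goes with the more negative charge on N1 at the transition state.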